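At the reactant end of the path, before any bond has started to change, two separate molecules are present. The step as drawn is `C/[N+:6]([CH2-:8])=[CH:7]/[C:9](C)=O.N#CC[CH:5]=[CH2:4]>>C[N:6]1[CH2:8][C@H:5](CC#N)[CH2:4][C@@H:7]1[C:9](C)=O`. The step drawn here, read from left to right, is a 1,3-dipolar cycloaddition of an azomethine ylide to an alkene.

The azomethine ylide is `[CH2-:8]/[N+:6](C)=[CH:7]\[C:9](C)=O`. Its three-atom core runs from C8 through N6 to C7. C8 is a methylene end with two hydrogens and a formal negative charge. N6 carries the formal positive charge and a methyl group; as drawn, it is joined to C8 by a single bond and to C7 by a double bond. C7 holds one hydrogen and an acetyl group, and C9 is the carbonyl carbon of that group. A ketone therefore stands directly on one end of the core, whereas C8 bears hydrogens alone.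

The alkene is allyl cyanide, `[CH2:4]=[CH:5]CC#N`. Its double bond joins C4 and C5. C4 is a methylene end with two hydrogens and no substituent. C5 holds one hydrogen and a cyanomethyl group, so a methylene carbon separates C5 from the cyano group.

Two bonds form, C7-C4 and C8-C5. Each joins one end of the ylide to one end of the alkene: the acetyl-bearing C7 bonds to the unsubstituted C4, and the unsubstituted C8 bonds to the cyanomethyl-bearing C5. C4-C5 drops to a single bond. The formal charges are gone from the drawn product, where N6 is neutral and has three single bonds, to the methyl group, C7 and C8.

The product, `C[C:9](=O)[C@H:7]1[CH2:4][C@@H:5](CC#N)[CH2:8][N:6]1C`, is a pyrrolidine, a saturated ring of five atoms: four carbons and one nitrogen. Going round it from N6, the ring passes through C8, C5, C4 and C7, and then returns to N6. C8 and C4 are ring methylene groups. C7 keeps the acetyl group and C5 keeps the cyanomethyl group, with C4 lying between these two ring carbons. Each of C5 and C7 retains one hydrogen and is a stereocentre as drawn. The saddle point connecting the two ends of this path has the exo shape, with the acetyl carbonyl group s-cis to the ylide's N6-C7 double bond.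

A bond's progress is the share made of its change in Wiberg bond order from end to end of the path; the energies, electronic, in the gas phase, at B3LYP-D3(BJ)/def2-SVP, count from the complex of the two partners. The barrier comes to 7.2 kcal/mol, the reaction energy to -43.6 kcal/mol. At the saddle point C7-C4 measures 2.47 Å (bond order 0.25) and C8-C5 measures 2.26 Å (bond order 0.34). 29%: so far, on the mean, the two forming bonds have come at the saddle point; over 258 steps of the class, computed alike, the median is 27%, and the middle eight tenths run from 20% to 30%: this step lies at the upper edge of that span, within a point of its end. Up to a reaction energy of -43.0 kcal/mol, their median, these steps make up the more downhill half, with saddle points at a median of 26%; the other half at 27%: within a point of each other: in this class the two halves do not part; this step is of the more downhill half. Three classes, computed alike and ordered by their median reaction energies, each with that median and, behind it, the median of how far the bonds have come at its saddle points: this step's own class, 258 steps: -43.0 kcal/mol, 27%; 299 steps of the kind a 1,3-dipolar cycloaddition of a sulfine (a thiocarbonyl oxide) to an alkene: -30.6 kcal/mol, 37%; 284 steps of the kind a four-electron ring opening of a 1-azetine: -6.2 kcal/mol, 46%. In this step's class the bonds have come within 7 points of the class's median in eight of ten or more of the steps: so much to allow for on a next step of the class. At the more reliable ωB97M-V/def2-TZVP the median reaction energy for this step's class would be about -52 kcal/mol in place of -43.0 kcal/mol. At ωB97M-V/def2-TZVP the median reaction energy for the 1,3-dipolar cycloaddition of a sulfine to an alkene would be about -27 kcal/mol in place of -30.6 kcal/mol.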